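`O=C(c1cccc([C:1]#[N+:7][S-:9])c1)C(F)(F)F.N#C[C:4]#[C:6]C#N`

Right, I start with the drawing. C1 is triply bonded to N7, and N7 is bonded to S9. N7 carries the formal positive charge, S9 the formal negative one. S9 has N7 as its one neighbour. C1 has one further neighbour, a benzene ring. That ring holds a carbonyl group in the meta position, and the carbonyl carbon bears a trifluoromethyl group. That is the whole of the first molecule.

The second molecule is short. C4 and C6 are joined by a triple bond. Each of these two carbons carries one cyano group. Neither C4 nor C6 bears a hydrogen.

Now the step as drawn: `O=C(c1cccc([C:1]#[N+:7][S-:9])c1)C(F)(F)F.N#C[C:4]#[C:6]C#N>>N#C[c:4]1[c:1](-c2cccc(C(=O)C(F)(F)F)c2)[n:7][s:9][c:6]1C#N`.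

As drawn, from left to right, this step is a 1,3-dipolar cycloaddition of a nitrile sulfide to an alkyne.

I read the right side. The chain C1, N7, S9 has two ends, C1 and S9. The triple bond has two ends, C4 and C6. Each new bond joins one end to one end. Two bonds form, C1-C4 and S9-C6. The drawing marks none as broken. The product holds a five-membered ring. I walk around it: C1, N7, S9, C6, C4, and back to C1. The aryl group stays on C1, and its carbonyl group stays as drawn. The cyano groups stay on C4 and C6. C1-N7 and C4-C6, drawn triple on the left, now stand in that ring.

Next I want numbers, and I fix the terms. Barriers are counted from the complex of the two partners; unless something else is named they are given in electronic energy, in the gas phase, at B3LYP-D3(BJ)/def2-SVP. Bond orders are Wiberg bond orders in the IAO basis.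

I put my eye on C1-C4 and S9-C6. At 26% of the stretch of the path in which the bonds change the electronic energy at B3LYP-D3(BJ)/def2-SVP in the gas phase is 9.3 kcal/mol above the complex of the two partners, with C1-C4 at 2.52 Å (bond order 0.13), S9-C6 at 2.56 Å (0.24).

Where does the transition state lie? The transition state comes at 32% of the stretch of the path in which the bonds change. Judged by how far the bond changes have come, the transition state is early. The path has a single stage.

How high is the barrier? The calculation gives a barrier in electronic energy above the complex of the two partners at B3LYP-D3(BJ)/def2-SVP in the gas phase that comes to 9.7 kcal/mol. Beside it stands a barrier in electronic energy above the complex of the two partners at ωB97M-V/def2-TZVP//B3LYP-D3(BJ)/def2-SVP in the gas phase that comes to 9.0 kcal/mol.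

I go on along the path and look again at C1-C4 and S9-C6. At 51% of the stretch of the path in which the bonds change the electronic energy at B3LYP-D3(BJ)/def2-SVP in the gas phase is 4.1 kcal/mol above the complex of the two partners, with C1-C4 at 2.14 Å (bond order 0.46), S9-C6 at 2.33 Å (0.54).

The point at 51% of that stretch is not the path's end: its energy stands 73.5 kcal/mol above the minimum at the product end of the path. The step as a whole comes out with a -69.4 kcal/mol reaction energy in electronic energy between the minima at the two ends of the path at B3LYP-D3(BJ)/def2-SVP in the gas phase. B3LYP-D3(BJ)/def2-SVP puts this step's reaction energy too high: on the same geometries ωB97M-V/def2-TZVP gives -83.5 kcal/mol.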